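How do I get from the left side to the right side of `C[C:2]1=[CH:8][CH2:9][CH:10]=[C:6](c2ccc(Cl)cc2)[CH2:11]1>>C[c:2]1[cH:8][cH:9][cH:10][c:6](-c2ccc(Cl)cc2)[cH:11]1.[H][H]`, and which bonds have to change?

As drawn, from left to right, this step is a loss of dihydrogen from a cyclohexa-1,4-diene to an arene.

Start with the three bonds that are made or broken: H9-H11 forms, H9-C9 breaks and C11-H11 breaks. That is one bond made and two broken, and all three involve the hydrogens named H9 and H11. Now look at where those hydrogens sit on the left. The reactant has a six-membered carbon ring with C2, C8, C9, C10, C6 and C11 in that order around it. C9 and C11 are its two ring methylene carbons: each bears two hydrogens, and the ones that leave are H9 on C9 and H11 on C11. These two carbons stand opposite each other in the ring, with C8 and C2 on one path between them and C10 and C6 on the other. The other four ring atoms carry the two double bonds, C8-C2 and C6-C10. C2 bears a methyl group, C6 bears a para-chlorophenyl group, and C8 and C10 each bear one hydrogen.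

Next come the ring bonds. C9-C8, C9-C10, C2-C11 and C11-C6 are single in the reactant, and each gains double-bond character. C8-C2 and C6-C10 are double in the reactant, and each gives up double-bond character. What is new on the right is the arene ring: C9 and C11 now bear one hydrogen each, the methyl and para-chlorophenyl groups stay on C2 and C6, and H9 and H11 are bonded to each other in dihydrogen.

Counted from the reactant at its lowest located minimum; in this class one molecule passes through the saddle point; all at B3LYP-D3(BJ)/def2-SVP, geometries and harmonic frequencies too, as an ideal gas at 298.15 K and 1 atm. The Gibbs free energy of activation is the electronic barrier plus the changes in zero-point energy and thermal enthalpy, plus the entropy term, which is minus the temperature times the change in entropy. The barrier goes from 46.2 kcal/mol in electronic energy to 42.2 kcal/mol in free energy: by -4.0 kcal/mol. Four in five of 74 counted reactions of the class show a correction from -4.3 kcal/mol to -3.5 kcal/mol, median -4.0 kcal/mol; here it lies inside that range. A margin of 0.5 kcal/mol around the electronic barrier less 4.0 kcal/mol took in at least four in five of these reactions: keep it for a further reaction. For this reaction the median correction gives 42.2 kcal/mol, the computed barrier 42.2 kcal/mol: a gap of 0.0 kcal/mol, inside the margin.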